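The reactant `[NH2:9][C:8](=[O:4])[C@H:7]1CO1` is a primary amide on an epoxide: the carbonyl carbon C8 bears the oxygen O4 and the amino group with its nitrogen N9, and it stands on the ring carbon C7. The step as drawn is `C1O[C@H:7]1[C:8](=[O:4])[NH2:9]>>C1O[C@H:7]1[O+:4]=[C-:8][NH2:9]`. Sorted by what happens to the bonds, this step stands with steps that start from one molecule, from two public data sets, recomputed alike, in which likewise a carbon-oxygen bond forms and a carbon-carbon bond breaks. The sorting looks at the changing bonds and at which of them share an atom, at nothing beyond in the molecule; the members hold up to 9 non-hydrogen atoms. The epoxide ring has three members: C7, a methylene carbon and an unlabelled oxygen, and C7 also bears one hydrogen. C8 carries no hydrogen, and its one carbon neighbour is C7. No atom of the reactant carries a formal charge. In this step C7 shifts from C8 to O4 within the one molecule: the C8-C7 bond breaks, and the new O4-C7 bond forms in the same step. At the saddle point three of the four labelled atoms form a ring, and the other labelled atom lies outside it. The product `[NH2:9][C-:8]=[O+:4][C@H:7]1CO1` has a new link through oxygen: O4 joins the ring carbon C7 to C8 and bears a formal positive charge, while C8, with O4 and N9 as its two neighbours, bears a formal negative charge. Barriers from the minimum at the reactant end of the path, in electronic energy, in the gas phase, on geometries optimised at B3LYP-D3(BJ)/def2-SVP. Between B3LYP/def2-SVP and B3LYP-D3(BJ)/def2-SVP this step's barrier moves by +0.8 kcal/mol: from 98.8 kcal/mol to 99.6 kcal/mol. For that change the class's median is +0.4 kcal/mol over 46 steps computed alike; eight of ten lie between -0.1 kcal/mol and +0.8 kcal/mol; this step lies at the upper edge of that span. A small median move, +0.4 kcal/mol: what counts on a next step of this class computed alike is the allowance, 0.5 kcal/mol around the barrier at B3LYP/def2-SVP with the median added: it held in eight of ten or more of these steps. This step's own barriers, 98.8 kcal/mol at B3LYP/def2-SVP and 99.6 kcal/mol at B3LYP-D3(BJ)/def2-SVP, differ by 0.8 kcal/mol; with the median added the sum reads 99.2 kcal/mol and misses by 0.4 kcal/mol: within the allowance. This step is itself among the 46 steps counted.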